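`O=[C:8]=[C:4](Cl)Cl.FC(F)(F)[C:9]#[C:6]C1OCCO1`

In this case one position changes: the group on C6, the alkyne carbon at the other end of the triple bond from C9, which bears the trifluoromethyl group. Five groups are tried there: 1,3-dioxolan-2-yl, acetyl(methyl)amino, (methoxycarbonyl)methyl, (trimethylsilyl)methyl and trimethylsiloxy. The partner throughout is the ketene `O=C=C(Cl)Cl`, and the 1,3-dioxolan-2-yl member can stand for the family as drawn: `O=[C:8]=[C:4](Cl)Cl.FC(F)(F)[C:9]#[C:6]C1OCCO1>>O=[C:8]1[C:4](Cl)(Cl)[C:9](C(F)(F)F)=[C:6]1C1OCCO1`.

All five members share the same changes. Two bonds form, C4-C9 and C8-C6: the carbon of the ketene that bears two chlorines, C4, bonds to C9, and the carbonyl carbon C8 bonds to C6. C4-C8 drops to a single bond. C6-C9, drawn triple in the alkyne, is drawn double in the product. Each product is a four-membered carbon ring that holds a ketone, a carbon with two chlorines and a ring double bond. Each alkyne has two different ends, and in every member as drawn the carbon with the varied group is the one that ends up bonded to C8. The oxygen stays on C8, both chlorines stay on C4, and the trifluoromethyl group stays on C9. The drawings therefore fix the two ends of every path, and they name the atoms that must meet: C4 with C9, and C8 with C6.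

What differs is the group attached directly to a reacting carbon, and above all the atom through which it is attached. In the alkynes `COC(=O)C[C:6]#[C:9]C(F)(F)F` and `C[Si](C)(C)C[C:6]#[C:9]C(F)(F)F` that atom is a methylene carbon, which carries an ester carbon in the first and silicon in the second. In `FC(F)(F)[C:9]#[C:6]C1OCCO1` it is also carbon, but a ring carbon with one hydrogen, bonded to both oxygens of a five-membered ring. In `CC(=O)N(C)[C:6]#[C:9]C(F)(F)F` and `C[Si](C)(C)O[C:6]#[C:9]C(F)(F)F` a heteroatom is attached to C6: nitrogen, bearing a methyl and an acetyl group, in the first, and oxygen, bearing silicon with its three methyl groups, in the second. The members can also be paired another way. Silicon appears in two of them, each time joined to the atom attached to C6. A carbonyl group appears in two others, and again it is joined to the atom attached to C6.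

The drawings stop there, and two questions stay open. How high does the barrier stand for each group? And which other quantity changes from member to member along with it?

The setting, unless another is named: electronic energy, ωB97M-V/def2-TZVP//B3LYP-D3(BJ)/def2-SVP, the gas phase, with a barrier measured from the complex of the two partners. The calculation places the five transition states in rising order of the barrier in electronic energy above the complex of the two partners at ωB97M-V/def2-TZVP//B3LYP-D3(BJ)/def2-SVP in the gas phase: the (trimethylsilyl)methyl member, 24.9 kcal/mol, and the trimethylsiloxy member, 25.2 kcal/mol, about the same; the acetyl(methyl)amino member, 26.6 kcal/mol, and the 1,3-dioxolan-2-yl member, 27.6 kcal/mol, about the same; the (methoxycarbonyl)methyl member, 28.8 kcal/mol. Across the series this amounts to a range of 3.9 kcal/mol between the lowest and the highest value of the barrier in electronic energy above the complex of the two partners at ωB97M-V/def2-TZVP//B3LYP-D3(BJ)/def2-SVP in the gas phase in the series. Beside it stands a range of 3.5 kcal/mol between the lowest and the highest value of the barrier in electronic energy above the complex of the two partners at B3LYP-D3(BJ)/def2-SVP in the gas phase in the series.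

The reaction energy is the first quantity to set next to these barriers. Every path ends in the same kind of ring, with only the group on C6 changed. What does each group give between the two ends of the path? In rising order of the reaction energy in electronic energy between the minima at the two ends of the path at ωB97M-V/def2-TZVP//B3LYP-D3(BJ)/def2-SVP in the gas phase: the trimethylsiloxy member, -59.2 kcal/mol; the (trimethylsilyl)methyl member, -53.7 kcal/mol; the acetyl(methyl)amino member, -52.0 kcal/mol, and the 1,3-dioxolan-2-yl member, -51.4 kcal/mol, and the (methoxycarbonyl)methyl member, -51.2 kcal/mol, about the same.

Does the reaction energy go along with the barrier here?

Among the five members, in every pair that differs in both, the lower barrier in electronic energy above the complex of the two partners at ωB97M-V/def2-TZVP//B3LYP-D3(BJ)/def2-SVP in the gas phase goes with the lower reaction energy between the minima at the two ends of the path; in two further pairs the barrier differs though the reaction energy does not.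

The next quantity is a pair of distances at the transition state. In rising order of the length of C8-C6 at the transition state: the trimethylsiloxy member, 1.73 Å, and the (methoxycarbonyl)methyl member, 1.74 Å, and the (trimethylsilyl)methyl member, 1.74 Å, about the same; the 1,3-dioxolan-2-yl member, 1.78 Å; the acetyl(methyl)amino member, 1.84 Å. The optimised structures also show C4-C9 measuring 2.99 Å at the transition state of the 1,3-dioxolan-2-yl member, C4-C9 measuring 2.77 Å at the transition state of the acetyl(methyl)amino member and C4-C9 measuring 2.82 Å at the transition state of the (methoxycarbonyl)methyl member. The remaining two have C4-C9 measuring 2.70 Å at the transition state of the (trimethylsilyl)methyl member and C4-C9 measuring 2.74 Å at the transition state of the trimethylsiloxy member.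

Does the C4-C9 distance at the transition state go along with the barrier?

Among the five members, in six of the seven pairs that differ in both, the lower barrier in electronic energy above the complex of the two partners at ωB97M-V/def2-TZVP//B3LYP-D3(BJ)/def2-SVP in the gas phase goes with the shorter C4-C9 distance at the transition state, in the other one with the longer; in one further pair the barrier differs though that distance does not.

Bond orders come next. By bond order is meant the Wiberg bond order in the IAO basis, at B3LYP-D3(BJ)/def2-SVP. Where on the path do these saddle points stand, and which of the two new bonds has come further? The transition state is early in all five members. Take the acetyl(methyl)amino member: at the transition state of the acetyl(methyl)amino member, C8-C6 is further along than C4-C9. In numbers, C8-C6 has covered 44% of the way to its product bond order at the transition state of the acetyl(methyl)amino member, and C4-C9 has covered 11% of the way to its product bond order. The two groups with silicon come next: C8-C6 has covered 55% of the way to its product bond order at the transition state of the trimethylsiloxy member, and C8-C6 has covered 54% of the way to its product bond order at the transition state of the (trimethylsilyl)methyl member. Taking the two new bonds as a pair, the two forming bonds have made 31% of their change in bond order on average at the transition state of the 1,3-dioxolan-2-yl member, while the two forming bonds have made 34% of their change in bond order on average at the transition state of the (methoxycarbonyl)methyl member.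

One last quantity remains: how evenly do the two bonds change across the five groups? The calculation assigns a synchronicity of 0.39 at the transition state of the 1,3-dioxolan-2-yl member, a synchronicity of 0.40 at the transition state of the acetyl(methyl)amino member and a synchronicity of 0.43 at the transition state of the (methoxycarbonyl)methyl member. The two groups with silicon carry a synchronicity of 0.40 at the transition state of the (trimethylsilyl)methyl member and a synchronicity of 0.37 at the transition state of the trimethylsiloxy member.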